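In `C[C:1](=[CH2:6])[C@H:5](O)[NH:9]C>>C[C@:1]1([NH:9]C)[CH2:6][C@@H:5]1O`, C1 bears a methyl group and a double bond to the methylene end C6, and its neighbour C5 bears a hydroxyl group, one hydrogen and the methylamino nitrogen N9. In this step a carbon-carbon bond forms, a carbon-nitrogen bond forms, a carbon-nitrogen bond breaks and a carbon-carbon double bond becomes a single bond; the steps of its class, steps that start from one molecule, taken from two public data sets and computed anew, all share this pattern of bonds between the same elements. Of a structure only the changing bonds, and which of them have an atom in common, decide on membership; 10 non-hydrogen atoms is the largest member's size.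

Which atoms change partners in the starting molecule `[CH2:6]=[C:1](C)[C@H:5](O)[NH:9]C`? The nitrogen N9 changes carbon: C5-N9 breaks and N9-C1 forms. The methylene end C6 takes up a bond to C5: C5-C6 forms, and C1-C6 drops to a single bond.

How are the reacting atoms arranged at the saddle point? There C5, C6, C1 and N9 form a ring of four atoms, with C5-N9 and N9-C1 as two of its sides and C5-C6 and C1-C6 as the other two.

What is new in the product `C[NH:9][C@@:1]1(C)[CH2:6][C@@H:5]1O`? A ring of three carbons, C1, C5 and C6, now stands where the open chain stood. C1 now bears N9 beside its methyl group, and this makes it a stereocentre, next to the one at C5 with its hydroxyl group.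

Gas phase, electronic energies, barriers from the minimum at the reactant end of the path; the geometries come from B3LYP-D3(BJ)/def2-SVP. From B3LYP-D3(BJ)/def2-SVP to ωB97M-V/def2-TZVP this step's barrier goes from 80.8 kcal/mol to 85.2 kcal/mol: by +4.4 kcal/mol. The 182 steps of its class computed alike show -1.7 kcal/mol in the median for that change, eight of ten between -3.8 kcal/mol and +2.4 kcal/mol: this step lies over the upper end of that span. Here the allowance outweighs the class's median move, -1.7 kcal/mol; for a next step of this class computed alike, add the class's median to its barrier at B3LYP-D3(BJ)/def2-SVP and allow 4.1 kcal/mol either way for the barrier at ωB97M-V/def2-TZVP: the sum lay that near in eight of ten or more of the steps counted. Taken as it is, this step's barrier at B3LYP-D3(BJ)/def2-SVP misses the one at ωB97M-V/def2-TZVP by 4.4 kcal/mol; with the median added it reads 79.1 kcal/mol and misses by 6.1 kcal/mol: outside the allowance; for this one step adding the median widens the miss. This step is itself among the 182 steps counted.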